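What happens along the path of the step `C/[CH:6]=[CH:8]\[CH2:3][B:5](C)C>>C[C@H:6]([CH:8]=[CH2:3])[B:5](C)C`, and how high is its barrier?

In the reactant, B5 carries two methyl groups and sits on the methylene carbon C3. C3 is bonded to C8, C8 is double-bonded to C6, and C6 bears a methyl group. In the product, B5 sits on C6, which keeps its methyl group and its link to C8, while C8 is double-bonded to the terminal methylene carbon C3. B5 keeps both of its methyl groups. So B5-C6 forms and B5-C3 breaks; C3-C8 rises to a double bond and C8-C6 drops to a single bond. As drawn, from left to right, this step is a 1,3-borotropic shift of an allylboron compound.

From these structures one would expect B5 to bridge C3 and C6 in a single cyclic arrangement. The forecaster reasoned that no intermediate, ion pair or radical should appear, and it expected one smooth stage through one transition state. The forecaster argued that boron could hold a partial bond to both end carbons at once; it expected the two bonds at B5 to change together. The forecaster judged that the disubstituted alkene and primary carbon-boron bond of the reactant should roughly balance the terminal alkene and secondary carbon-boron bond of the product; it concluded that the transition state should sit near the middle of the path. The forecaster reasoned that this shift should be facile, and it guessed the barrier from that.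

For the calculation, what follows is electronic energy at B3LYP-D3(BJ)/def2-SVP in the gas phase wherever nothing else is named, with each barrier counted from the minimum at the reactant end of the path. Throughout, bond orders are Wiberg bond orders in the IAO basis.

How many stages does the path have? The blind forecast that the path would run in one stage holds: the path runs in one stage.

For the pair B5-C6 and B5-C3, at 50% of the stretch of the path in which the bonds change the electronic energy at B3LYP-D3(BJ)/def2-SVP in the gas phase is 17.1 kcal/mol above the minimum at the reactant end of the path, with B5-C6 at 1.88 Å (bond order 0.54), B5-C3 at 1.81 Å (0.62).

Where does the transition state lie? The transition state lies at 54% of the stretch of the path in which the bonds change. The blind forecast that the transition state would be central holds: judged by how far the bond changes have come, the transition state is central.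

Do the two bonds at B5 change together or one after the other? The forecast that the two bonds would change together along the path is one that the numbers lean against: the bond orders put the forming of B5-C6 ahead of the breaking of B5-C3, though the lead is not large enough on every measure for a firm call.

How high is the saddle point? The calculation gives a barrier of 17.2 kcal/mol in electronic energy above the minimum at the reactant end of the path at B3LYP-D3(BJ)/def2-SVP in the gas phase. Beside that figure stands a barrier of 14.7 kcal/mol in electronic energy above the minimum at the reactant end of the path at ωB97M-V/def2-TZVP//B3LYP-D3(BJ)/def2-SVP in the gas phase. The blind forecast of 13.0 kcal/mol for the barrier in electronic energy above the minimum at the reactant end of the path at B3LYP-D3(BJ)/def2-SVP in the gas phase lies 4.2 kcal/mol under the calculated value.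

Turning again to C3 and C6 at B5, at 75% of the stretch of the path in which the bonds change the electronic energy at B3LYP-D3(BJ)/def2-SVP in the gas phase is 13.5 kcal/mol above the minimum at the reactant end of the path, with B5-C6 at 1.64 Å (bond order 0.83), B5-C3 at 2.23 Å (0.29). At 75% of that stretch the path is not yet at its end: the energy there lies 10.4 kcal/mol above the minimum at the product end of the path. For the whole step, the calculation gives a reaction energy of 3.1 kcal/mol in electronic energy between the minima at the two ends of the path at B3LYP-D3(BJ)/def2-SVP in the gas phase.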